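`C[C:5](C)=[N+:9](Cc1ccccc1)[BH3-:6]>>C[CH:5](C)[N:9](Cc1ccccc1)[BH2:6]`

`CC(C)(C)[N+:9]([BH3-:6])=[C:5](C)C>>CC(C)(C)[N:9]([BH2:6])[CH:5](C)C`

As drawn, from left to right, either reaction is a hydride shift from boron to carbon in the Lewis adduct of a borane and an imine.

Both members share the same reacting core. N9 is the imine nitrogen, with a formal positive charge, a double bond to C5 and a single bond to B6. C5 carries two methyl groups. B6 is the borane boron, with a formal negative charge and three hydrogens, one of which is H6. In both reactions H6 passes from boron to carbon: the B6-H6 bond breaks, the H6-C5 bond forms, and C5-N9 drops to a single bond.

One group is changed, the third substituent on N9. The benzyl member has a benzyl group there, a methylene carbon joined to a phenyl ring. The tert-butyl member has a tert-butyl group, a carbon carrying three methyl groups. This group sits directly on N9, the atom bonded to both C5 and B6, next to both ends of the hydrogen shift; no bond of the group itself forms or breaks. Each product is neutral: N9 bears a boron with two hydrogens, an isopropyl group built on C5, and the benzyl group in the benzyl member or the tert-butyl group in the tert-butyl member.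

The level B3LYP-D3(BJ)/def2-SVP and the gas phase apply to every barrier here; both members' barriers are counted from the reactant at its lowest located minimum; gaps of 1.0 kcal/mol or less are left uncalled; no structure is optimised anew for the other kind of energy: geometries and harmonic frequencies are those of B3LYP-D3(BJ)/def2-SVP; 298.15 K and 1 atm, ideal gas, are the conditions of the free energies.

In electronic energy the barrier is 27.2 kcal/mol for the benzyl member and 21.2 kcal/mol for the tert-butyl member: the tert-butyl member has the lower barrier, by 6.0 kcal/mol.

In free energy one finds a barrier of 26.9 kcal/mol for the benzyl member and of 19.6 kcal/mol for the tert-butyl member; the tert-butyl member's is the lower by 7.3 kcal/mol.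

From electronic energy to free energy the benzyl member's barrier moves by -0.3 kcal/mol and the tert-butyl member's by -1.6 kcal/mol; with its sign, as the tert-butyl member's barrier less the benzyl member's, the gap reads -6.0 kcal/mol and then -7.3 kcal/mol: a move of 1.3 kcal/mol.

For the 130 pairs counted in this class, which 95 reactions make up, 0.8 kcal/mol is the median size of a barrier's move and 0.6 kcal/mol that of a gap's; eight of ten gaps move by 1.3 kcal/mol or less; of the 83 pairs whose gap is called in electronic energy, the order in free energy is the same in 74, the reverse in none and too close to call in 9; this pair is among those counted.

Should a further pair of this class come up, the gap in electronic energy stands for the gap in free energy, give or take 1.3 kcal/mol in eight cases of ten; a barrier by itself moves by 0.8 kcal/mol in the median, more than a gap (0.6 kcal/mol) but less than twice as far; these numbers are on the change of the kind of energy alone, not on how true the harmonic treatment is.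

This pair's own move of the gap, 1.3 kcal/mol, lies within the 1.3 kcal/mol that covers eight cases of ten; and the order stands: the lower barrier is the tert-butyl member's in electronic energy and in free energy.

How often such an estimate holds was counted on some computed cases of the class; for further cases it may hold less often.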